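`C1CC([CH2:9][CH2:5][O:6][CH:7]=[O:8])C1`

Notes to self, starting from the drawing. C5 carries O6, the oxygen of the ester group that links the alkyl part to C7. C7 is the formyl carbon: it holds one hydrogen, a single bond to O6 and a double bond to O8. Next to C5 stands C9, which holds H9. The alkyl part also has a four-membered carbon ring. That ring is bonded to C9, and its own bonds stay as drawn on both sides.

The whole step as drawn: `C1CC([CH2:9][CH2:5][O:6][CH:7]=[O:8])C1>>[OH:8][CH:7]=[O:6].C1CC([CH:9]=[CH2:5])C1`. As drawn, from left to right, this step is an ester pyrolysis (syn elimination of an acid from a carboxylic or carbonic ester). Plain versions of the two products: `O=CO` and `C=CC1CCC1`.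

Reading across the arrow: H9-O8 forms, H9-C9 breaks and C5-O6 breaks. So H9 moves from carbon to oxygen, from C9 to O8. C9-C5 rises to a double bond, which gives the alkene end of the second product. On the ester side, O6-C7 rises to a double bond and C7-O8 drops to a single bond, so O6 and O8 trade roles around C7. H9, C9, C5, O6, C7 and O8 are the reacting atoms; in the calculation they form a ring of six atoms at the transition state.

Ground rules for these notes: the level is B3LYP-D3(BJ)/def2-SVP in the gas phase and the energies are given in electronic energy, unless something else is named; a barrier is counted from the minimum at the reactant end of the path. Bond orders are Wiberg bond orders in the IAO basis.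

The three bonds to watch are H9-O8, H9-C9 and C5-O6. How long are they on the way to the top of the path, and what bond orders do they have? 49% into the stretch of the path in which the bonds change, the electronic energy at B3LYP-D3(BJ)/def2-SVP in the gas phase stands at 45.8 kcal/mol above the minimum at the reactant end of the path; H9-O8 is 1.52 Å long (bond order 0.17), H9-C9 is 1.15 Å long (0.68), C5-O6 is 1.95 Å long (0.57).

Where does the transition state lie? The transition state lies at 60% of the stretch of the path in which the bonds change. And how much of the bond change has happened at that point? The three forming and breaking bonds have made 52% of their change in bond order at the transition state, on average: by that measure (under 40% early, over 60% late) it is central; where it lies on the way, in per cent of the stretch, is another measure.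

How high is it? The calculation gives a barrier of 49.2 kcal/mol in electronic energy above the minimum at the reactant end of the path at B3LYP-D3(BJ)/def2-SVP in the gas phase. Beside it stands a barrier of 53.3 kcal/mol in electronic energy above the minimum at the reactant end of the path at ωB97M-V/def2-TZVP//B3LYP-D3(BJ)/def2-SVP in the gas phase.

Keep watching H9 between C9 and O8, and C5 against O6, on the other side of the transition state. 96% into the stretch of the path in which the bonds change, the electronic energy at B3LYP-D3(BJ)/def2-SVP in the gas phase stands at 30.3 kcal/mol above the minimum at the reactant end of the path; H9-O8 is 0.99 Å long (bond order 0.75), H9-C9 is 1.80 Å long (0.08), C5-O6 is 2.23 Å long (0.07). At 96% of that stretch the path is not yet at its end: the energy there lies 18.9 kcal/mol above the minimum at the product end of the path. This step has a reaction energy of 11.4 kcal/mol in electronic energy between the minima at the two ends of the path at B3LYP-D3(BJ)/def2-SVP in the gas phase.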